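Notes to self on the fragmentation of `[NH2:1][O:6][CH2:9][CH:3](N)O`. Read the skeleton as drawn. C3 is a carbon that carries an amino group and a hydroxyl group, and it is joined to the methylene carbon C9. C9 is bonded to the oxygen O6, O6 to the nitrogen N1, and N1 bears the hydrogen H1. The labelled reaction is `N[CH:3](O)[CH2:9][O:6][NH2:1]>>[H]/[N:1]=[O+:6]/[CH2-:9].N[CH2:3]O`. Three bonds are redrawn: C3-C9 breaks, N1-H1 breaks, and C3-H1 forms. H1 ends up on C3, and the molecule comes apart into `N[CH2:3]O` and the charge-separated fragment `[H]/[N:1]=[O+:6]/[CH2-:9]`, drawn with a positive oxygen between the nitrogen and a negative methylene carbon. The reacting atoms C3, C9, O6, N1 and H1 make a ring of five atoms at the transition state.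

What would one expect from the drawing alone? The forecaster reasoned that the charge-separated fragment would be poorly stabilised, so the transition state should lie late. The forecaster argued that the amino and hydroxyl groups on C3 could take up positive charge there, so stretching C3-C9 should be cheap at the outset. It reasoned that H1 would move over only once C3 had become electron-poor. C3-C9 was therefore expected to change before N1-H1, and the path was expected to run in two stages over one saddle point. The forecaster thought the high-energy products and the tight five-atom hydrogen transfer would make the barrier a high one.

Now along the path. Two conventions to fix: by bond order is meant the Wiberg bond order in the IAO basis, and the level is B3LYP-D3(BJ)/def2-SVP in the gas phase and the energies are given in electronic energy, unless something else is named; a barrier is counted from the minimum at the reactant end of the path.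

Start at the reactant end of the stretch, and look at how close H1 already stands to C3 and at the length of the carbon-carbon bond. In the calculation, at 1% of the stretch of the path in which the bonds change the electronic energy at B3LYP-D3(BJ)/def2-SVP in the gas phase is 33.6 kcal/mol above the minimum at the reactant end of the path, with C3-H1 at 1.99 Å (bond order 0.02), C3-C9 at 1.86 Å (0.86), N1-H1 at 1.02 Å (0.89).

Next thing to check is the top of the path: where does H1 sit between its two partners there, and what remains of the link between the two carbons? The optimised path shows that at 51% of that stretch the energy is 81.8 kcal/mol, with C3-H1 at 1.39 Å (bond order 0.44), C3-C9 at 2.41 Å (0.31), N1-H1 at 1.30 Å (0.48). As to where this lies, the transition state comes at 51% of the stretch of the path in which the bonds change. For the carbon-carbon bond against the nitrogen-hydrogen bond at this point, at the transition state, C3-C9 is further along than N1-H1.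

How is the change spread over the stretch? For the bond between the carbons, C3-C9 reaches half of its change at 45% of the stretch of the path in which the bonds change. For the bond that gives up the hydrogen, N1-H1 reaches half of its change at 52% of that stretch.

Height of the climb: the path's own level gives an 81.8 kcal/mol barrier in electronic energy above the minimum at the reactant end of the path at B3LYP-D3(BJ)/def2-SVP in the gas phase. The single point on the same geometries yields an 88.5 kcal/mol barrier in electronic energy above the minimum at the reactant end of the path at ωB97M-V/def2-TZVP//B3LYP-D3(BJ)/def2-SVP in the gas phase.

Now the forecast, item by item. On the height, the blind forecast of 58.0 kcal/mol for the barrier in electronic energy above the minimum at the reactant end of the path at B3LYP-D3(BJ)/def2-SVP in the gas phase lies 23.8 kcal/mol under the calculated value. The blind forecast that the transition state would be late does not hold: judged by how far the bond changes have come, the transition state is central. Concerning the sequence of the two breaking bonds, the forecast that C3-C9 would change before N1-H1 along the path has the numbers leaning in its favour: they put C3-C9 ahead, though not by enough on every measure for a firm call. And for the shape of the path, the forecast that the path would run in two stages does not hold: along the path the bonds change in one stage.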